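Look at this drawing with me, the way a forecaster did who had nothing else to go on: `C[Si:9](C)(C)[CH2:1][C:6](c1c(F)c(F)c(F)c(F)c1F)=[O:3]>>C[Si:9](C)(C)[O:3][C:6](c1c(F)c(F)c(F)c(F)c1F)=[CH2:1]`. What came to mind first? The forecaster pictured the carbonyl oxygen attacking silicon, and it reasoned that silicon would hold both partners at once as a five-coordinate centre. As drawn, from left to right, this step is a 1,3-shift of a silyl group from carbon to oxygen.

Before going on, read the drawing yourself. On the left, Si9 carries three methyl groups and C1, and C1 is a methylene carbon joined to C6. C6 carries the doubly bonded O3 and the pentafluorophenyl ring. On the right, Si9 sits on O3, and C6 is doubly bonded to C1 while the ring stays where it was. So Si9-O3 forms and Si9-C1 breaks, C1-C6 rises to a double bond, and C6-O3 drops to a single bond.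

What should such a shift cost? The forecaster reasoned that the carbonyl pi bond must be disrupted, and it thought that this would make the step cost energy. As silicon departs, negative charge should gather on C1, and the transition state should have an enolate-like character. What would the pentafluorophenyl ring do to that? The forecaster expected the ring to stabilise the charge and so lower the barrier. The same ring should also make O3 a weaker nucleophile toward silicon, and that should partly offset the gain. The forecaster judged the two effects together and settled on one figure for the barrier.

And the shape of the transition state? The forecaster reasoned that the two bonds at silicon would be of comparable length, so the transition state should be balanced and central. It guessed a stretched Si9-C1 and a partly formed Si9-O3, with one figure for each. Keep those guesses in mind; you will now meet them one at a time, each beside its number.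

Now to the calculation, and first its terms: the level is PBE0-D3(BJ)/def2-SVP//B3LYP-D3(BJ)/def2-SVP in the gas phase and the energies are given in free energy (harmonic, 1 atm), unless something else is named; a barrier is counted from the reactant at its lowest located minimum. What separates the two sides of the drawing? The two are linked by a -6.4 kcal/mol reaction energy in free energy (harmonic, 1 atm) between the separate, relaxed molecules of the two sides at PBE0-D3(BJ)/def2-SVP//B3LYP-D3(BJ)/def2-SVP in the gas phase. And how high is the climb on the way? The climb comes out as a barrier in free energy (harmonic, 1 atm) above the reactant at its lowest located minimum at PBE0-D3(BJ)/def2-SVP//B3LYP-D3(BJ)/def2-SVP in the gas phase that comes to 34.0 kcal/mol. The blind forecast of 28.0 kcal/mol for the barrier in free energy (harmonic, 1 atm) above the reactant at its lowest located minimum at PBE0-D3(BJ)/def2-SVP//B3LYP-D3(BJ)/def2-SVP in the gas phase came out 6.0 kcal/mol too low.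

Now the bonds at silicon. Take the bond to carbon, where the path opens with Si9-C1 measuring 1.93 Å at the reactant end of the path and then comes to Si9-C1 measuring 2.31 Å at the transition state. The forecast of 2.25 Å for Si9-C1 came out 0.06 Å too short, which counts as a hit. On the oxygen side you find Si9-O3 measuring 1.71 Å at the product end of the path and Si9-O3 measuring 2.01 Å at the transition state. The forecast of 2.05 Å for Si9-O3 came out 0.04 Å too long, which counts as a hit.

How much bonding is left at the transition state? Bond orders are Wiberg bond orders in the IAO basis and charges are IAO charges, at B3LYP-D3(BJ)/def2-SVP. By that count the structure carries Si9-O3 with a bond order of 0.38 at the transition state and Si9-C1 with a bond order of 0.35. The other two bonds, between C1, C6 and O3, appear as C1-C6 with a bond order of 1.38 and C6-O3 with a bond order of 1.36.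

How far has each bond come? Si9-O3 stands at 51% of its change in bond order, and Si9-C1 stands at 56% of its change in bond order. On average the two forming and breaking bonds stand at 54% of their change in bond order. Si9-C1 and Si9-O3 are about equally far along at the transition state. And the path itself? The path has a single stage. Turning to the look of the transition state, the blind forecast that the transition state would be central holds: the transition state is central.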